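`Br[C:4]([CH:5]=[CH2:2])=[CH2:3].CC[CH:6]=[O:1]`

The bonds of this cycloaddition change within a ring of six atoms, O1, C3, C4, C5, C2 and C6, and the arrangement at the saddle point is endo. The diene `[CH2:2]=[CH:5][C:4](=[CH2:3])Br` contributes four of them, the carbon chain C2, C5, C4 and C3, with the bromine atom standing on C4. The aldehyde `CC[CH:6]=[O:1]` contributes the remaining two, its carbonyl carbon C6 and its oxygen O1. The labelled reaction is `Br[C:4]([CH:5]=[CH2:2])=[CH2:3].CC[CH:6]=[O:1]>>CC[C@@H:6]1[CH2:2][CH:5]=[C:4](Br)[CH2:3][O:1]1`. Two new bonds close the ring: C2-C6 forms between a methylene end of the diene and the carbonyl carbon, and C3-O1 forms between the other methylene end and the oxygen. Within the diene, C2-C5 drops to a single bond and C4-C3 drops to a single bond, while C5-C4 rises to a double bond. The carbonyl bond C6-O1 drops to a single bond. The product `CC[C@@H:6]1[CH2:2][CH:5]=[C:4](Br)[CH2:3][O:1]1` keeps the bromine atom on the new alkene carbon and carries the ethyl group on C6, next to the ring oxygen.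

So much can be read from the drawn structures. What remains open is a matter of definition as well as of size. How high is the barrier of this one saddle point? From which starting point is it counted? How does the number depend on the level applied to the same geometries, and on a surrounding medium?

A convention has to be fixed beforehand: unless something else is named, an energy here is an electronic energy at ωB97M-V/def2-TZVP on geometries from B3LYP-D3(BJ)/def2-SVP in the gas phase, and a barrier is counted from the separated molecules. Under that convention the calculation yields a barrier in electronic energy above the separated molecules at ωB97M-V/def2-TZVP//B3LYP-D3(BJ)/def2-SVP in the gas phase that comes to 27.9 kcal/mol.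

From which other starting point can the same saddle point be reached? The optimised structures offer a second one, and it leads to a barrier in electronic energy above the complex of the two partners at ωB97M-V/def2-TZVP//B3LYP-D3(BJ)/def2-SVP in the gas phase that comes to 29.8 kcal/mol. The distance between the two zeros is also available at the level of the geometry itself, where counted from the complex of the two partners the barrier in electronic energy at B3LYP-D3(BJ)/def2-SVP in the gas phase is 2.7 kcal/mol higher than counted from the separated molecules. Keep basis-set superposition in mind: with a double-zeta basis, partners that sit close use each other's basis functions, so the complex and the saddle point both come out a few kcal/mol too low relative to the separated molecules.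

The next question concerns the level of theory with everything else kept fixed. In that comparison, on the geometries optimised at B3LYP-D3(BJ)/def2-SVP, the saddle point's and those of the minima on both sides, the barrier in electronic energy above the separated molecules in the gas phase comes to 22.8 kcal/mol at B3LYP-D3(BJ)/def2-SVP, 28.6 kcal/mol at B3LYP/6-31G(d), 21.3 kcal/mol at B3LYP-D3(BJ)/6-31G(d), 28.7 kcal/mol at ωB97X-D/def2-TZVP and 27.9 kcal/mol at ωB97M-V/def2-TZVP. Expressed as shifts, set against B3LYP-D3(BJ)/def2-SVP, B3LYP/6-31G(d)//B3LYP-D3(BJ)/def2-SVP raises the barrier, counted from the separated molecules, by 5.8 kcal/mol, both in electronic energy in the gas phase. With the same basis and the other functional setting, set against B3LYP-D3(BJ)/def2-SVP, B3LYP-D3(BJ)/6-31G(d)//B3LYP-D3(BJ)/def2-SVP lowers the barrier, counted from the separated molecules, by 1.5 kcal/mol, both in electronic energy in the gas phase. For the remaining single-point level with a shift of its own, set against B3LYP-D3(BJ)/def2-SVP, ωB97X-D/def2-TZVP//B3LYP-D3(BJ)/def2-SVP raises the barrier, counted from the separated molecules, by 5.9 kcal/mol, both in electronic energy in the gas phase.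

The medium comes at the end, and four continuum descriptions are at hand. For toluene, going from the gas phase to a conductor-like polarizable continuum model of toluene at B3LYP-D3(BJ)/def2-SVP, in electronic energy, moves the barrier, counted from the separated molecules, by 0.8 kcal/mol, which counts as about the same, and going from the gas phase to the SMD (solvation model based on density) continuum model of toluene at B3LYP-D3(BJ)/def2-SVP, in electronic energy, moves the barrier, counted from the separated molecules, by 0.4 kcal/mol, which counts as about the same. For acetonitrile, going from the gas phase to a conductor-like polarizable continuum model of acetonitrile at B3LYP-D3(BJ)/def2-SVP, in electronic energy, raises the barrier, counted from the separated molecules, by 1.5 kcal/mol, whereas going from the gas phase to the SMD (solvation model based on density) continuum model of acetonitrile at B3LYP-D3(BJ)/def2-SVP, in electronic energy, moves the barrier, counted from the separated molecules, by 0.7 kcal/mol, which counts as about the same.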